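Which groups sit on the reacting atoms in `[C-:1]([OH:7])=[NH2+:4].CC[CH3:6]>>CC[CH2:6][CH:1]([OH:7])[NH2:4]`? In `[C-:1]([OH:7])=[NH2+:4]`, C1 carries a hydroxyl group through O7 and a double bond to N4, and N4 bears two hydrogens. C1 has two neighbours, O7 and N4, and no hydrogen of its own. As drawn, C1 has a formal negative charge and N4 a formal positive one, and the molecule as a whole is neutral.

What sits at the other reacting atoms? The partner `CC[CH3:6]` is propane. C6 is one of its end carbons, a methyl carbon that bears H6 and two further hydrogens and is joined to the rest of the chain, an ethyl group.

To which steps does this one belong? By its class are meant the steps of two public data sets, computed anew, that share its pattern of bonds formed, broken and changed in order between the same elements.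

Which bonds change? C1-H6 forms, C1-C6 forms and C6-H6 breaks, all in the same step: two bonds form and one breaks, and the hydrogen H6 ends on C1. C1-N4 drops to a single bond. C1-O7 is drawn single on both sides of the reaction.

What shape does the saddle point have? There, three of the five named atoms form a ring, made up of C1, H6 and C6. C1-N4 and C1-O7 lie outside that ring.

What is new in the product `CC[CH2:6][CH:1]([NH2:4])[OH:7]`? The new bonds are C1-H6 and C1-C6. C1 now bears four different groups: the former H6, the propyl chain through C6, the hydroxyl group and the amino group. No formal charge remains.

Counted from the separated molecules: electronic energies, gas phase, geometries from B3LYP-D3(BJ)/def2-SVP throughout. 50.3 kcal/mol at M06-2X/def2-TZVP, 52.0 kcal/mol at ωB97M-V/def2-TZVP: this step's barrier moves by +1.7 kcal/mol between the two. Its class, 48 steps computed alike, has a median of +1.0 kcal/mol for that change, with eight of ten from +0.1 kcal/mol to +1.9 kcal/mol: this step lies inside that span. Add the class's median to a barrier at M06-2X/def2-TZVP: in eight of ten or more of these steps the sum lay within 0.9 kcal/mol of the barrier at ωB97M-V/def2-TZVP; on a next step of the class allow for as much. For this step the sum is 51.3 kcal/mol and the barrier at ωB97M-V/def2-TZVP 52.0 kcal/mol: 0.7 kcal/mol apart, within the allowance; with nothing added the two barriers lie 1.7 kcal/mol apart; this step is one of the 48 steps counted.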